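The step is drawn as `C/[N:3]=[N+:8](\C)[N-:6]C(=O)C(F)(F)F.C/[CH:7]=[CH:9]/OC(F)(F)F>>C[N:3]1[N:8](C)[N:6](C(=O)C(F)(F)F)[C@@H:7](C)[C@@H:9]1OC(F)(F)F`. The step drawn here, read from left to right, is a 1,3-dipolar cycloaddition of an azimine to an alkene.

On the azimine, a methyl group sits on N3, a second methyl group sits on N8, and a trifluoroacetyl group sits on N6, attached through its carbonyl carbon. These three nitrogen atoms form a chain with N8 in the middle. The drawing places a double bond between N3 and N8, a formal positive charge on N8 and a formal negative charge on N6. The alkene carries one hydrogen on each of its two carbons, C7 and C9. C7 also bears a methyl group, and C9 bears a trifluoromethoxy group, joined through its oxygen. These two groups are drawn trans across the double bond.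

Two bonds form. N3-C9 joins the methyl-bearing end of the nitrogen chain to the oxygen-bearing carbon of the alkene, and N6-C7 joins the acylated end of the chain to the methyl-bearing carbon. N3-N8 drops to a single bond, and C9-C7 drops to a single bond. The product `C[C@H:7]1[C@H:9](OC(F)(F)F)[N:3](C)[N:8](C)[N:6]1C(=O)C(F)(F)F` has no formal charges, and N3, N8, N6, C7 and C9 make up its five-membered ring. Each of the three ring nitrogens has three single bonds. C7 and C9 are stereocentres in the product, and each bears one hydrogen.

Each barrier stands above the separated molecules; one level serves throughout, B3LYP-D3(BJ)/def2-SVP, and the energies are electronic; nothing was optimised in a solvent model: the gas-phase geometries are kept, and the energy in such a model is computed on them as they are. For this step a barrier of 5.0 kcal/mol in the gas phase stands beside one of 8.8 kcal/mol in a conductor-like polarizable continuum model of toluene; that makes a shift of +3.8 kcal/mol. Across the 203 steps counted in this class, the median of the shifts is +2.3 kcal/mol, and +1.0 kcal/mol to +3.5 kcal/mol is the span of eight in ten; this step is one of the counted; it lies above that span. Turning to a further step of this class, its barrier in the gas phase plus 2.3 kcal/mol stands for the one in the conductor-like model of toluene; the margin on that is 1.3 kcal/mol, the farthest that the span runs from its median; the margin is on the shift alone, not on how true the continuum model is; at 1.3 kcal/mol the margin is over half of the median's 2.3 kcal/mol: the rule says which way the barrier shifts rather than how far. Worked through for this step, 5.0 kcal/mol plus 2.3 kcal/mol equals 7.3 kcal/mol; computed in the conductor-like model of toluene, the barrier is 8.8 kcal/mol, a distance of 1.5 kcal/mol, outside the margin; the barrier in the gas phase, left as it is, lies 3.8 kcal/mol from the value computed in the conductor-like model of toluene. On the same geometries the more reliable ωB97M-V/def2-TZVP gives this step a gas-phase barrier of 14.6 kcal/mol.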